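Notes for later, starting from the drawing. The nitrone `C/[CH:3]=[N+:4](/C)[O-:6]` has a methyl group on C3 and another on N4; N4 carries the formal plus charge and O6 the formal minus. The imine `C/[N:9]=[CH:5]/CC(F)F` has a methyl group on N9 and, at C5, a difluoroethyl group with both fluorines on its terminal carbon. The product side is one molecule, `C[C@H:3]1[N:4](C)[O:6][C@H:5](CC(F)F)[N:9]1C`. The step drawn here, read from left to right, is a 1,3-dipolar cycloaddition of a nitrone to an imine.

Reading across the arrow, two bonds form, C3-N9 and O6-C5. The carbon end of the nitrone, C3, pairs with the imine nitrogen, N9, and the oxygen end, O6, pairs with the imine carbon, C5. What is gone is the pair of double bonds: C3-N4 drops to a single bond, and N9-C5 drops to a single bond. The product is a saturated five-membered ring of one oxygen, two nitrogens and two carbons. The formal charges on N4 and O6 are gone as well, and the product is drawn with no charge on any atom. C3 and C5 are stereocentres on the product side, each drawn with a defined configuration.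

Throughout this class two molecules become one; everything here is at B3LYP-D3(BJ)/def2-SVP in the gas phase, the geometries and harmonic frequencies too; both reaction energies are taken between the separate, relaxed molecules of the two sides, the reactant side's energy being taken off the product side's; 298.15 K, every species an ideal gas at 1 atm. A correction of +18.6 kcal/mol leads from this step's reaction energy of -22.1 kcal/mol in electronic energy to -3.5 kcal/mol in free energy. By itself the entropy term is +15.6 kcal/mol: of two molecules' translation and rotation only one molecule's is left in the product; zero-point energy and thermal enthalpy make up the other +3.0 kcal/mol of the correction. Over 22,021 computed steps of every class in which two molecules become one (up to 28 non-hydrogen atoms), the correction has a median of +18.1 kcal/mol, and four in five lie between +16.1 kcal/mol and +19.7 kcal/mol; where no class is known, add 18.1 kcal/mol to the electronic reaction energy and keep a margin of 2.0 kcal/mol. That count is mostly of cycloadditions, though, and a whole class of any kind can lie outside its margin, often at about 15 kcal/mol. Counting this class alone, 73 steps give a median correction of +17.6 kcal/mol, four in five between +17.0 kcal/mol and +18.6 kcal/mol; the step told here stands at the upper end of that range. For a further step of the class: add 17.6 kcal/mol to its electronic reaction energy to obtain the one in free energy; margin 1.0 kcal/mol, as far as that range reaches from the median; the margins told here describe the correction's spread, not the reaction energy's accuracy. Here the rule by the count of molecules yields -4.0 kcal/mol and the calculation -3.5 kcal/mol: a gap of 0.5 kcal/mol, inside that rule's margin of 2.0 kcal/mol. The class's rule, worked likewise: -22.1 kcal/mol plus 17.6 kcal/mol gives -4.5 kcal/mol, 1.0 kcal/mol from the computed -3.5 kcal/mol, inside the class's margin of 1.0 kcal/mol; of the two the rule by the count of molecules lands nearer.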